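How high is the barrier for `CCC(=O)c1cccc([C:4]#[N+:8][S-:5])c1.Br[C:7]#[CH:1]>>CCC(=O)c1cccc(-[c:4]2[n:8][s:5][c:7](Br)[cH:1]2)c1`, and what does its transition state look like?

The forecaster reasoned that the two ends of the chain C4, N8, S5 would add across the triple bond of the small molecule on the right. Let us check that idea against the drawing, atom by atom. On the left stands a benzene ring that carries a propanoyl group and, in the meta position, the carbon C4. C4 is drawn with a triple bond to N8, which carries a positive formal charge, and N8 is joined to S5, which carries a negative one. On the right, C7 bears the bromine and is triply bonded to C1, and C1 bears a hydrogen. The bonds that must form are C4-C1 and S5-C7. C4 and S5 are the ends of a three-atom chain and C1 and C7 are neighbours, so these two new bonds close a ring. The product as drawn has a five-membered ring holding one nitrogen, one sulfur and three carbons, with the bromine on one of those carbons and the aryl group on another.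

The step drawn here, read from left to right, is a 1,3-dipolar cycloaddition of a nitrile sulfide to an alkyne. Partner A is `CCC(=O)c1cccc([C:4]#[N+:8][S-:5])c1`, which bears C4, S5 and N8, and partner B is `[CH:1]#[C:7]Br`, which bears C1 and C7.

Now follow the forecaster's thinking about the energy. The forecaster judged partner A to be a highly reactive species, and it expected that to hold the barrier down. It thought that some loss of entropy would still raise the barrier above the complex. From these two thoughts it guessed one value for the free-energy barrier.

Next come the lengths. The forecaster pictured sulfur as a large, diffuse atom, and it expected S5-C7 to form at the longer distance. The carbon-carbon contact C4-C1 should be the tighter of the two. The forecaster guessed one length for each.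

Last comes the position of the saddle point along the path. The forecaster expected a large release of energy when the ring closes, and it reasoned that the transition state should lie early. Both forming bonds should still be well extended there.

Now we can turn to the calculation and take these items one at a time. Energies are given in free energy (harmonic, 1 M) at ωB97M-V/def2-TZVP//B3LYP-D3(BJ)/def2-SVP in the gas phase, unless something else is named, and a barrier is counted from the complex of the two partners.

The height comes first. As an opening figure, the calculation offers a barrier in electronic energy above the separated molecules at B3LYP-D3(BJ)/def2-SVP in the gas phase that comes to 7.9 kcal/mol. Our main figure is a barrier in free energy (harmonic, 1 M) above the complex of the two partners at ωB97M-V/def2-TZVP//B3LYP-D3(BJ)/def2-SVP in the gas phase that comes to 18.5 kcal/mol. The blind forecast of 17.0 kcal/mol for the barrier in free energy (harmonic, 1 M) above the complex of the two partners at ωB97M-V/def2-TZVP//B3LYP-D3(BJ)/def2-SVP in the gas phase lies 1.5 kcal/mol under the calculated value and counts as a hit.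

For the step as a whole, the calculation arrives at a reaction energy in free energy (harmonic, 1 M) between the minima at the two ends of the path at ωB97M-V/def2-TZVP//B3LYP-D3(BJ)/def2-SVP in the gas phase that comes to -79.5 kcal/mol. What does reshaping cost each molecule on the way to the saddle point? The electronic distortion energy of partner B at B3LYP-D3(BJ)/def2-SVP in the gas phase, 8.6 kcal/mol, is smaller than that of partner A, 11.5 kcal/mol. Once reshaped, the partners feel an electronic interaction energy of -12.1 kcal/mol between the two distorted partners at the transition state at B3LYP-D3(BJ)/def2-SVP in the gas phase.

Now to the structure of the saddle point itself. The path runs in one stage, and its saddle point has a single imaginary frequency of 374i cm-1. C4-C1 makes up 68% of the stretching of the two forming bonds in the imaginary mode, and S5-C7 makes up 32% of the stretching of the two forming bonds in the imaginary mode.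

Take the carbon-carbon contact now. The optimised structure has C4-C1 measuring 2.33 Å at the transition state. The forecast of 2.25 Å for C4-C1 is 0.08 Å shorter than the calculated value and counts as a hit.

Turning to sulfur, the calculation has S5-C7 measuring 2.78 Å. The forecast of 2.55 Å for S5-C7 is 0.23 Å shorter than the calculated value. For scale, the closed ring has C4-C1 measuring 1.44 Å at the product end of the path and S5-C7 measuring 1.73 Å.

What remains is the look of the transition state. By bond order is meant the Wiberg bond order in the IAO basis, by charge the IAO charge, at B3LYP-D3(BJ)/def2-SVP. The bond order of C4-C1 at the transition state, 0.22, and that of S5-C7, 0.20, are about the same. Meanwhile the two triple bonds of the drawing stand with a bond order of 2.16 for C4-N8 at the transition state and a bond order of 2.61 for C1-C7. In terms of progress, C4-C1 stands at 18% of its change in bond order, and S5-C7 stands at 16% of its change in bond order. On that measure, at the transition state, C4-C1 and S5-C7 are about equally far along. The two forming bonds have made 17% of their change in bond order on average at the transition state. The blind forecast that the transition state would be early holds: this is an early transition state.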